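`C[C:8]#[N+:5][CH2-:6].C[C:9]#[C:3]c1c(F)c(F)c(F)c(F)c1F`

Start with what stays the same, everyone. In both reactions the partner `[CH2-:6][N+:5]#[C:8]C` meets an alkyne with a methyl group on C9. In that partner, C8 carries a methyl group and C6 is the methylene end. Here is the step as drawn for the pentafluorophenyl member: `C[C:8]#[N+:5][CH2-:6].C[C:9]#[C:3]c1c(F)c(F)c(F)c(F)c1F>>C[C:8]1=[N:5][CH2:6][C:9](C)=[C:3]1c1c(F)c(F)c(F)c(F)c1F`. Two bonds form, C8-C3 and C6-C9, in both members. The product `CC1=NCC(C)=C1c1c(F)c(F)c(F)c(F)c1F` holds a five-membered ring, and so does its partner in the other reaction, `CC1=NCC(C)=C1c1ccc(Br)cc1`.

What changes, then? Only the group on C3. You have `C[C:9]#[C:3]c1c(F)c(F)c(F)c(F)c1F` in one reaction and `C[C:9]#[C:3]c1ccc(Br)cc1` in the other. Where does that group sit? Directly on C3, an atom that gains a bond in this step, while C9 stands at the other end of the alkyne.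

So you have some open questions. Does the swap touch the barrier? Does it show at the new bond on C3, at the one on C9, or at neither? And where does each step end?

Begin with the energies. Energies are given in electronic energy at ωB97M-V/def2-TZVP//B3LYP-D3(BJ)/def2-SVP in the gas phase, unless something else is named, and a barrier is counted from the complex of the two partners. Set the two reactions side by side, and going from the pentafluorophenyl member to the 4-bromophenyl member raises the barrier in electronic energy above the complex of the two partners at ωB97M-V/def2-TZVP//B3LYP-D3(BJ)/def2-SVP in the gas phase by 1.2 kcal/mol, from 12.6 kcal/mol to 13.8 kcal/mol.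

Now look at the two transition states. The bond orders are of Wiberg's kind, in the IAO basis and the charges are IAO charges, at B3LYP-D3(BJ)/def2-SVP. Where on the path do they stand? The transition state is early in both members. Take C8-C3, the bond at the carbon bearing the group, and then C6-C9 at the other end. How far has each come, and what do the charges look like? In the calculation, the two members are about the same in the share of its change in bond order that C8-C3 has made, the share of its change in bond order that C6-C9 has made, the charge on C8, the charge on C6 and the charge on C3, all at the transition state.

One reacting carbon remains, C9. What charge does it carry? You find C9 with a charge of -0.03 e at the transition state of the pentafluorophenyl member, next to C9 with a charge of -0.05 e at the transition state of the 4-bromophenyl member.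

Where does each path end, once the ring stands? The reaction energy in electronic energy between the minima at the two ends of the path at ωB97M-V/def2-TZVP//B3LYP-D3(BJ)/def2-SVP in the gas phase for the pentafluorophenyl member, -91.3 kcal/mol, is lower than that for the 4-bromophenyl member, -90.1 kcal/mol.

Finally, how far does the effect hang on the level? Set side by side, you see a barrier of 12.3 kcal/mol in electronic energy above the complex of the two partners at B3LYP-D3(BJ)/def2-SVP in the gas phase for the pentafluorophenyl member and a barrier of 12.5 kcal/mol in electronic energy above the complex of the two partners at B3LYP-D3(BJ)/def2-SVP in the gas phase for the 4-bromophenyl member.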